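In `COC/[CH:1]=[S+:8]/[O-:7].CC(=O)[C:5]#[CH:2]>>COC[C@H:1]1[S:8][O:7][C:5](C(C)=O)=[CH:2]1`, C1 carries a methoxymethyl group and a hydrogen and is double-bonded to S8, which bears O7; S8 has a formal positive charge and O7 a formal negative one. The other partner is a terminal alkyne, with a hydrogen on C2 and an acetyl group on C5. The step drawn here, read from left to right, is a 1,3-dipolar cycloaddition of a sulfine (a thiocarbonyl oxide) to an alkyne. Two bonds form, C1-C2 and O7-C5. C1-S8 drops to a single bond, and C2-C5 drops to a double bond. The product is a ring of five atoms: C1, S8, O7, C5 and C2.

The forecaster reasoned that C1 was the more nucleophilic end of the dipole. It reasoned that the acetyl group made C2 electrophilic. That matched polarity should narrow the frontier-orbital gap and keep the barrier below what an unactivated alkyne would need. The methoxymethyl group was thought to perturb the dipole only weakly. Carbon-carbon bond formation running somewhat ahead should lower the transition state further. The forecaster reasoned that exchanging the alkyne pi bond and the sulfine pi system for a new carbon-carbon and a new carbon-oxygen bond should be strongly downhill. It expected the five-membered ring and the weak sulfur-oxygen single bond to temper that somewhat.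

Unless something else is named, an energy here is an electronic energy at ωB97M-V/def2-TZVP on geometries from B3LYP-D3(BJ)/def2-SVP in the gas phase, and a barrier is counted from the separated molecules. The saddle point presents a 17.3 kcal/mol barrier in electronic energy above the separated molecules at ωB97M-V/def2-TZVP//B3LYP-D3(BJ)/def2-SVP in the gas phase. The blind forecast of 13.0 kcal/mol for the barrier in electronic energy above the separated molecules at ωB97M-V/def2-TZVP//B3LYP-D3(BJ)/def2-SVP in the gas phase came out 4.3 kcal/mol too low.

Zero-point energy enters next, with an 18.2 kcal/mol barrier in electronic energy with zero-point energy above the separated molecules at ωB97M-V/def2-TZVP//B3LYP-D3(BJ)/def2-SVP in the gas phase. The enthalpy of activation is the difference in enthalpy between the saddle point and the separated molecules, with zero-point and thermal energy included. For that quantity the calculation has a 17.8 kcal/mol barrier in enthalpy above the separated molecules at ωB97M-V/def2-TZVP//B3LYP-D3(BJ)/def2-SVP in the gas phase. Free energy then brings a 30.8 kcal/mol barrier in free energy (harmonic, 1 atm) above the separated molecules at ωB97M-V/def2-TZVP//B3LYP-D3(BJ)/def2-SVP in the gas phase. The treatment of the low modes yields a 31.6 kcal/mol barrier in free energy (low modes after Grimme, 1 atm) above the separated molecules at ωB97M-V/def2-TZVP//B3LYP-D3(BJ)/def2-SVP in the gas phase. A change of standard state gives a 28.9 kcal/mol barrier in free energy (harmonic, 1 M) above the separated molecules at ωB97M-V/def2-TZVP//B3LYP-D3(BJ)/def2-SVP in the gas phase. Both changes at once give a 29.7 kcal/mol barrier in free energy (low modes after Grimme, 1 M) above the separated molecules at ωB97M-V/def2-TZVP//B3LYP-D3(BJ)/def2-SVP in the gas phase.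

The geometries can also stay fixed while the level of the energy changes. The barrier in electronic energy above the separated molecules in the gas phase, always with the saddle point and the minima on both sides as optimised at B3LYP-D3(BJ)/def2-SVP, comes to 5.8 kcal/mol at B3LYP-D3(BJ)/def2-SVP, 12.5 kcal/mol at B3LYP/6-31G(d), 5.6 kcal/mol at B3LYP-D3(BJ)/6-31G(d), 5.3 kcal/mol at PBE0-D3(BJ)/def2-SVP and 17.3 kcal/mol at ωB97M-V/def2-TZVP. Three of these levels can be read against the level of the geometry. Set against B3LYP-D3(BJ)/def2-SVP, B3LYP/6-31G(d)//B3LYP-D3(BJ)/def2-SVP raises the barrier, counted from the separated molecules, by 6.7 kcal/mol, both in electronic energy in the gas phase. Set against B3LYP-D3(BJ)/def2-SVP, B3LYP-D3(BJ)/6-31G(d)//B3LYP-D3(BJ)/def2-SVP moves the barrier, counted from the separated molecules, by 0.1 kcal/mol, which counts as about the same, both in electronic energy in the gas phase. Set against B3LYP-D3(BJ)/def2-SVP, PBE0-D3(BJ)/def2-SVP//B3LYP-D3(BJ)/def2-SVP moves the barrier, counted from the separated molecules, by 0.5 kcal/mol, which counts as about the same, both in electronic energy in the gas phase.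

The step ends in the five-membered ring of the product. The step carries a reaction energy in electronic energy between the separate, relaxed molecules of the two sides at ωB97M-V/def2-TZVP//B3LYP-D3(BJ)/def2-SVP in the gas phase that comes to -58.3 kcal/mol. The blind forecast of -38.0 kcal/mol for the reaction energy in electronic energy between the separate, relaxed molecules of the two sides at ωB97M-V/def2-TZVP//B3LYP-D3(BJ)/def2-SVP in the gas phase came out 20.3 kcal/mol too high. The path shows a reaction energy in electronic energy between the minima at the two ends of the path at ωB97M-V/def2-TZVP//B3LYP-D3(BJ)/def2-SVP in the gas phase that comes to -50.0 kcal/mol. The same path shows a reaction energy in electronic energy between the minima at the two ends of the path at B3LYP-D3(BJ)/def2-SVP in the gas phase that comes to -61.4 kcal/mol.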